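`O=[N+]([O-])c1cccc([C:1]#[N+:7][O-:3])c1.CC/[CH:2]=[CH:9]/C=O`

At the saddle point the reacting atoms C1, N7, O3, C2 and C9 form a ring of five atoms, with the enal in its s-trans shape. The three atoms C1, N7 and O3 come from `O=[N+]([O-])c1cccc([C:1]#[N+:7][O-:3])c1`, where C1 is triply bonded to a positively charged N7 that carries the negatively charged O3. The two alkene carbons C2 and C9 come from `CC/[CH:2]=[CH:9]/C=O`; C2 bears the ethyl group and C9 the aldehyde group. In the product `CC[C@H:2]1[O:3][N:7]=[C:1](c2cccc([N+](=O)[O-])c2)[C@@H:9]1C=O` two bonds are new: C1-C9 forms and O3-C2 forms. As drawn, C1-N7 drops to a double bond and C9-C2 drops to a single bond, and the formal charges on N7 and O3 are gone. The whole change is written `O=[N+]([O-])c1cccc([C:1]#[N+:7][O-:3])c1.CC/[CH:2]=[CH:9]/C=O>>CC[C@H:2]1[O:3][N:7]=[C:1](c2cccc([N+](=O)[O-])c2)[C@@H:9]1C=O`.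

How high does the saddle point stand above the two molecules, and how does the answer depend on the level at which the energy is evaluated? The saddle point and the minima on both sides were optimised at B3LYP-D3(BJ)/def2-SVP in the gas phase; every other level is a single point on those structures. As a convention, energies are given in electronic energy at B3LYP-D3(BJ)/def2-SVP in the gas phase, unless something else is named, and a barrier is counted from the separated molecules. The geometry's own level yields a barrier in electronic energy above the separated molecules at B3LYP-D3(BJ)/def2-SVP in the gas phase that comes to 5.7 kcal/mol, and the ring closure comes with a reaction energy of -40.8 kcal/mol in electronic energy between the separate, relaxed molecules of the two sides at B3LYP-D3(BJ)/def2-SVP in the gas phase.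

What does another level with the same basis set give? The single points lead to a barrier in electronic energy above the separated molecules at PBE0-D3(BJ)/def2-SVP//B3LYP-D3(BJ)/def2-SVP in the gas phase that comes to 6.3 kcal/mol; going from B3LYP-D3(BJ)/def2-SVP to PBE0-D3(BJ)/def2-SVP//B3LYP-D3(BJ)/def2-SVP, in electronic energy in the gas phase, moves the barrier, counted from the separated molecules, by 0.6 kcal/mol, which counts as about the same. The matching value for the whole step is a reaction energy of -47.3 kcal/mol in electronic energy between the separate, relaxed molecules of the two sides at PBE0-D3(BJ)/def2-SVP//B3LYP-D3(BJ)/def2-SVP in the gas phase.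

Next in line is the same name with the other basis set. Here the calculation finds a barrier in electronic energy above the separated molecules at PBE0-D3(BJ)/def2-TZVP//B3LYP-D3(BJ)/def2-SVP in the gas phase that comes to 9.5 kcal/mol, beside a reaction energy of -43.5 kcal/mol in electronic energy between the separate, relaxed molecules of the two sides at PBE0-D3(BJ)/def2-TZVP//B3LYP-D3(BJ)/def2-SVP in the gas phase. Against the geometry's own level, going from B3LYP-D3(BJ)/def2-SVP to PBE0-D3(BJ)/def2-TZVP//B3LYP-D3(BJ)/def2-SVP, in electronic energy in the gas phase, raises the barrier, counted from the separated molecules, by 3.8 kcal/mol.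

The remaining level returns a barrier in electronic energy above the separated molecules at M06-2X/def2-TZVP//B3LYP-D3(BJ)/def2-SVP in the gas phase that comes to 14.3 kcal/mol and a reaction energy of -43.1 kcal/mol in electronic energy between the separate, relaxed molecules of the two sides at M06-2X/def2-TZVP//B3LYP-D3(BJ)/def2-SVP in the gas phase. Going from B3LYP-D3(BJ)/def2-SVP to M06-2X/def2-TZVP//B3LYP-D3(BJ)/def2-SVP, in electronic energy in the gas phase, raises the barrier, counted from the separated molecules, by 8.6 kcal/mol.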